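This case begins at the reactant end of the path, with the sultine `C[C:3]1=[C:2](OC(C)(C)C)[CH2:1][O:6][S@:4](=O)[CH2:8]1` intact. Its ring has six atoms: C1, C2, C3, C8, S4 and O6. C3-C2 is the one carbon-carbon double bond of the ring; C2 bears the tert-butoxy group and C3 a methyl group. C1 and C8 are the two methylene carbons of the ring: C1 is joined to O6, C8 to S4. S4 and O6 are bonded to each other, and S4 carries a second oxygen outside the ring.

The reaction as drawn is `CC(C)(C)O[C:2]1=[C:3](C)[CH2:8][S@@:4](=O)[O:6][CH2:1]1>>CC(C)(C)O[C:2]([C:3](C)=[CH2:8])=[CH2:1].O=[S:4]=[O:6]`. As drawn, from left to right, this step is a retro-hetero-Diels-Alder loss of sulfur dioxide from a sultine to a diene. Reading the two sides against each other, C8-S4 breaks and C1-O6 breaks, and these are the two bonds that the drawing marks as lost. S4 leaves the ring with both of its oxygens, as `O=[S:4]=[O:6]`. What remains is the open chain `[CH2:8]=[C:3](C)[C:2](=[CH2:1])OC(C)(C)C`, which keeps the tert-butoxy group on C2 and the methyl group on C3. In that chain C8-C3 rises to a double bond and C2-C1 rises to a double bond, while C3-C2 drops to a single bond. On the sulfur side O6-S4 rises to a double bond.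

Two conventions apply to what comes next. Throughout, barriers are counted from the minimum at the reactant end of the path; unless something else is named they are given in electronic energy, in the gas phase, at B3LYP-D3(BJ)/def2-SVP. Likewise, by bond order is meant the Wiberg bond order in the IAO basis, by charge the IAO charge.

The atoms to look at are C8 and S4, and C1 and O6. In the calculation, 2% into the stretch of the path in which the bonds change, the electronic energy at B3LYP-D3(BJ)/def2-SVP in the gas phase stands at 3.2 kcal/mol above the minimum at the reactant end of the path; C8-S4 is 2.03 Å long (bond order 0.74), C1-O6 is 1.47 Å long (0.89).

How high is the saddle point between the two ends? The climb comes out as a barrier of 19.2 kcal/mol in electronic energy above the minimum at the reactant end of the path at B3LYP-D3(BJ)/def2-SVP in the gas phase. Beside it stands a barrier of 24.8 kcal/mol in electronic energy above the minimum at the reactant end of the path at ωB97M-V/def2-TZVP//B3LYP-D3(BJ)/def2-SVP in the gas phase. The path has a single stage.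

Where does the transition state lie? The transition state lies at 36% of the stretch of the path in which the bonds change. What do C8-S4 and C1-O6 look like at that point? Along the computed path, 36% into the stretch of the path in which the bonds change, the electronic energy at B3LYP-D3(BJ)/def2-SVP in the gas phase stands at 19.2 kcal/mol above the minimum at the reactant end of the path; C8-S4 is 2.27 Å long (bond order 0.44), C1-O6 is 2.00 Å long (0.38). How far have the two breaking bonds moved by then? The two breaking bonds have made 54% of their change in bond order at the transition state, on average: by that measure (under 40% early, over 60% late) it is central; where it lies on the way, in per cent of the stretch, is another measure. The calculation describes this transition state as exo, with the reacting atoms in a ring of six atoms.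

Beyond it, the atoms to look at are again C8, S4, C1 and O6. On this side of the saddle point, 52% into the stretch of the path in which the bonds change, the electronic energy at B3LYP-D3(BJ)/def2-SVP in the gas phase stands at 16.6 kcal/mol above the minimum at the reactant end of the path; C8-S4 is 2.41 Å long (bond order 0.28), C1-O6 is 2.24 Å long (0.18). At 52% of that stretch the path is not yet at its end: the energy there lies 12.9 kcal/mol above the minimum at the product end of the path. The step as a whole carries a 3.7 kcal/mol reaction energy in electronic energy between the minima at the two ends of the path at B3LYP-D3(BJ)/def2-SVP in the gas phase.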